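Take the reaction `c1ccc(O[C@@H:3]([O:4][CH:1]=[CH2:5])[CH:7]=[CH2:6])cc1>>c1ccc(O/[CH:3]=[CH:7]\[CH2:6][CH2:5][CH:1]=[O:4])cc1` and start with the bonds that have to be made and broken: C5-C6 is the new bond, and O4-C3 is the bond that is lost. Where do you find these atoms in the reactant? Begin with C3. It carries one hydrogen and three further neighbours: the phenoxy oxygen, O4 and C7. O4 carries a vinyl group, with C1 attached to the oxygen and C5 as the methylene end. C7 belongs to a second vinyl group, and its methylene end is C6. Now trace the chain through the middle of the molecule: C5, C1, O4, C3, C7, C6. How many atoms is that? Six, and the two ends of this chain are the carbons that have to meet.

What else has to change when C5-C6 forms and O4-C3 breaks? Count the bonds at each atom and you see that both double bonds have to move. C5-C1 drops to a single bond, and C7-C6 drops to a single bond. C1-O4 rises to a double bond, and C3-C7 rises to a double bond.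

What do you have on the product side? O4 is now the carbonyl oxygen of an aldehyde at C1. C1 is joined to the methylene carbon C5, C5 to the methylene carbon C6, and C6 to C7, which is double-bonded to C3. The phenoxy group stays on C3 on both sides of the arrow. C3 is a stereocentre as drawn in the reactant; in the product it is a doubly bonded carbon, and that centre is gone. The phenyl ring is the only ring drawn on either side.

What shape does the step take on its way across? At the saddle point the reacting atoms form a ring of six atoms, and the calculation finds a chair. How high is that pass?

Each number in a solvent rests on single points at the gas-phase geometries, in electronic energy at B3LYP-D3(BJ)/def2-SVP, and is set against the gas phase; the barrier is counted from the minimum at the reactant end of the path; up to 0.5 kcal/mol counts as about the same.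

The calculation gives this step a barrier of 23.8 kcal/mol in the gas phase.

In acetonitrile the conductor-like model lowers the barrier by 0.7 kcal/mol and SMD lowers it by 0.9 kcal/mol.

In toluene the conductor-like model lowers the barrier by 0.4 kcal/mol and SMD lowers it by 0.8 kcal/mol: the first counts as about the same as in the gas phase.

Acetonitrile and toluene leave the barrier about where the other does, 0.3 kcal/mol apart, both in the conductor-like model.

The charges are IAO charges.

The labelled atoms as drawn are the six of the chain, C5, C1, O4, C3, C7 and C6: C5-C6 forms, O4-C3 breaks, C1-O4 and C3-C7 rise to double bonds, and C5-C1 and C7-C6 drop to single bonds.

At the transition state the labelled atoms bear about as much charge, signs aside, as at the reactant end of the path.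

Of every 100 steps computed alike whose labelled atoms bear about as much charge, signs aside, at the transition state, acetonitrile in the conductor-like model lowers the barrier in 54, leaves it about the same in 33 and raises it in 13: this step is one of the 54 with the lower barrier; in SMD acetonitrile lowers this step's barrier.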